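`CC/[CH:5]=[N+:1](\C)[CH2-:8].CO[C:2](C)=[CH2:9]`

What does an ethyl group on C5 do to the barrier of this ring closure, compared with a hydrogen in that place?

Let us begin with what is drawn, and take it slowly. The ethyl member is `CC/[CH:5]=[N+:1](\C)[CH2-:8].CO[C:2](C)=[CH2:9]>>CC[C@@H:5]1[N:1](C)[CH2:8][C@:2](C)(OC)[CH2:9]1`. C5 bears the ethyl group and one hydrogen, C8 is a methylene end, and N1, between them, carries a methyl group. On the partner, `[CH2:9]=[C:2](C)OC`, C9 is a methylene end, while C2 carries a methyl group and a methoxy group. The new bonds are C5-C9 and C8-C2, and they close a ring of five atoms. As drawn, C5-N1 drops to a single bond and C9-C2 drops to a single bond. The hydrogen member starts from `[CH2:5]=[N+:1]([CH2-:8])C` and the same partner, with a second hydrogen on C5. The change therefore sits directly on an atom that gains a bond.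

From the structures alone, what might one say? The forecaster reasoned that the ethyl group on C5 would increase contact at the forming C5-C9 bond. The forecaster argued that the group would stabilise the starting dipole and make it less reactive. The forecaster concluded that the hydrogen member should have the lower barrier. It reasoned that an alkyl group should add only a limited penalty.

Now for the energies: unless something else is named, barriers are counted from the separated molecules and given in electronic energy, in the gas phase, at ωB97M-V/def2-TZVP//B3LYP-D3(BJ)/def2-SVP. The blind forecast that the hydrogen member would have the lower barrier does not hold: the barrier in electronic energy above the separated molecules at ωB97M-V/def2-TZVP//B3LYP-D3(BJ)/def2-SVP in the gas phase for the hydrogen member, 6.7 kcal/mol, is higher than that for the ethyl member, 3.5 kcal/mol. As for the size of the difference, the blind forecast of 2.0 kcal/mol for the gap by which the hydrogen member would lie below the other, both barriers taken in electronic energy above the separated molecules at ωB97M-V/def2-TZVP//B3LYP-D3(BJ)/def2-SVP in the gas phase, came out 5.2 kcal/mol too large. Read from one member to the other, the barrier in electronic energy above the separated molecules at ωB97M-V/def2-TZVP//B3LYP-D3(BJ)/def2-SVP in the gas phase of the ethyl member lies 3.2 kcal/mol below that of the hydrogen member.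

Next, look inside each transition state, where the reacting atoms form a ring of five atoms, exo in both members. Endo and exo go by the alkene's methyl group here, and not by its ether group. One note on the quantities we need: charges are IAO charges and bond orders are Wiberg bond orders in the IAO basis, at B3LYP-D3(BJ)/def2-SVP. Take the new bond on C5 and then C8-C2 at the other end of the dipole. C5-C9 and C8-C2 are about equally far along at the transition state of the ethyl member, and C5-C9 and C8-C2 are about equally far along at the transition state of the hydrogen member. The two members are about the same in the share of its change in bond order that C5-C9 has made, the share of its change in bond order that C8-C2 has made, the charge on C8, the charge on C9 and the charge on C2, all at the transition state. On C5 itself, the atom that carries the change, the charge on C5 at the transition state of the ethyl member, -0.10 e, is more positive than that at the transition state of the hydrogen member, -0.27 e. As for the position along the path, the transition state is early in both members.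

Now go to the end of the step. The ethyl member closes to `CC[C@H]1C[C@@](C)(OC)CN1C`, and the hydrogen member closes to `CO[C@]1(C)CCN(C)C1`. Between these two ends and their starting molecules, the reaction energy in electronic energy between the separate, relaxed molecules of the two sides at ωB97M-V/def2-TZVP//B3LYP-D3(BJ)/def2-SVP in the gas phase for the hydrogen member, -67.7 kcal/mol, is higher than that for the ethyl member, -71.6 kcal/mol.

A second pair of barriers completes the comparison: the barrier in electronic energy above the separated molecules at B3LYP-D3(BJ)/def2-SVP in the gas phase for the hydrogen member, 2.7 kcal/mol, is higher than that for the ethyl member, 0.2 kcal/mol.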